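In `CC[C:3]#[N+:6][CH2-:8]` the carbon C3 carries an ethyl group and is triply bonded to N6, and N6 in turn carries C8, a bare methylene end with the formal negative charge. In `CO[C:7](C)=[CH2:4]` the doubly bonded carbon C7 bears a methyl and a methoxy group, while its partner C4 is an unsubstituted methylene. Thus C3 and C8 are the two ends of a three-atom unit, and C4 and C7 are the two ends of a double bond. Two new carbon-carbon bonds must join these ends, and each product holds a five-membered ring with the ethyl group on a ring carbon doubly bonded to nitrogen.

The fork lies in which end meets which. Along the substituted carbon at unsubstituted carbon path, `CC[C:3]#[N+:6][CH2-:8].CO[C:7](C)=[CH2:4]>>CC[C:3]1=[N:6][CH2:8][C@@:7](C)(OC)[CH2:4]1`, C3-C4 forms and C8-C7 forms, and the product is `CC[C:3]1=[N:6][CH2:8][C@@:7](C)(OC)[CH2:4]1`. Here C7 ends up bonded to the two methylene carbons C8 and C4. Along the substituted carbon at substituted carbon path, `CC[C:3]#[N+:6][CH2-:8].CO[C:7](C)=[CH2:4]>>CC[C:3]1=[N:6][CH2:8][CH2:4][C@:7]1(C)OC`, C3-C7 forms and C8-C4 forms, and the product is `CC[C:3]1=[N:6][CH2:8][CH2:4][C@:7]1(C)OC`. Here C7 ends up bonded to C3, the carbon with the ethyl group, and the two methylene carbons C8 and C4 end up bonded to each other. In each orientation C4-C7 drops to a single bond.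

From these structures one would expect the methoxy oxygen to push electron density onto C4, and C7 should be able to carry a developing positive charge. The forecaster reasoned that the empty orbital of the other partner would be concentrated on C3, and that the filled orbital of the alkene would donate into it. The forecaster argued that the best electronic match would be C3 bonding to C4, with C8 closing onto C7. The forecaster judged that the rival orientation would suffer a weaker match and a bad contact between the ethyl-bearing C3 and the substituted C7. The forecaster expected that the substituted carbon at unsubstituted carbon path would have the lower barrier, by a clear gap.

The level is ωB97M-V/def2-TZVP//B3LYP-D3(BJ)/def2-SVP in the gas phase, the energies are given in electronic energy and a barrier is counted from the separated molecules, unless something else is named. On the order of the two barriers, the blind forecast that the substituted carbon at unsubstituted carbon path would have the lower barrier does not hold: the barrier in electronic energy above the separated molecules at ωB97M-V/def2-TZVP//B3LYP-D3(BJ)/def2-SVP in the gas phase on the substituted carbon at unsubstituted carbon path, 13.9 kcal/mol, is higher than that on the substituted carbon at substituted carbon path, 11.7 kcal/mol. The blind forecast of 4.0 kcal/mol for the gap by which the substituted carbon at unsubstituted carbon path would lie below the other, both barriers taken in electronic energy above the separated molecules at ωB97M-V/def2-TZVP//B3LYP-D3(BJ)/def2-SVP in the gas phase, came out 6.2 kcal/mol too large.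

The next question concerns the geometry of each saddle point, where the two new bonds are still long contacts between the reacting ends. In the optimised structure of the one orientation, C8-C7 at the transition state of the substituted carbon at unsubstituted carbon path, 2.45 Å, is longer than C3-C4, 2.39 Å. In the optimised structure of the other, C8-C4 at the transition state of the substituted carbon at substituted carbon path, 2.50 Å, is longer than C3-C7, 2.35 Å. As the measure of progress along these bonds, by bond order is meant the Wiberg bond order in the IAO basis, at B3LYP-D3(BJ)/def2-SVP. On that measure, at the transition state of the substituted carbon at unsubstituted carbon path, C3-C4 and C8-C7 are about equally far along. The rival structure gives the matching result: at the transition state of the substituted carbon at substituted carbon path, C8-C4 and C3-C7 are about equally far along. Placed along the reaction coordinate, the transition state is early in both paths. The two paths are about the same in the mean share of their change in bond order that the two forming bonds have made and the synchronicity, all at the transition state.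

With both saddle points described, the energies can be set side by side. Of the two orientations, the substituted carbon at substituted carbon path is favoured over the substituted carbon at unsubstituted carbon path, of the paths computed. In numbers, the barrier in electronic energy above the separated molecules at ωB97M-V/def2-TZVP//B3LYP-D3(BJ)/def2-SVP in the gas phase of the substituted carbon at substituted carbon path lies 2.2 kcal/mol below that of the substituted carbon at unsubstituted carbon path. Turning to the two products, the reaction energy in electronic energy between the separate, relaxed molecules of the two sides at ωB97M-V/def2-TZVP//B3LYP-D3(BJ)/def2-SVP in the gas phase on the substituted carbon at unsubstituted carbon path, -72.8 kcal/mol, and that on the substituted carbon at substituted carbon path, -72.3 kcal/mol, are about the same. The level of the geometries supplies a second pair of barriers: the barrier in electronic energy above the separated molecules at B3LYP-D3(BJ)/def2-SVP in the gas phase on the substituted carbon at unsubstituted carbon path, 10.5 kcal/mol, is higher than that on the substituted carbon at substituted carbon path, 8.7 kcal/mol.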